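`COC(=O)[C:6]#[N+:8][N-:9]C.CC[C:7]#[CH:3]`

Which bonds have to be made and which broken, and where do C6-C7 and N9-C3 come in? Read it off the reaction as drawn: `COC(=O)[C:6]#[N+:8][N-:9]C.CC[C:7]#[CH:3]>>CC[c:7]1[c:6](C(=O)OC)[n:8][n:9](C)[cH:3]1`.

As drawn, from left to right, this step is a 1,3-dipolar cycloaddition of a nitrile imine to an alkyne.

Take the partners in turn. The nitrile imine is `C[N-:9][N+:8]#[C:6]C(=O)OC`: C6 bears the methyl ester group and is triply bonded to N8, which carries the formal positive charge. N8 is joined to N9, which carries the formal negative charge and a methyl group. The alkyne is `[CH:3]#[C:7]CC`: C3 bears a hydrogen, and C7 bears an ethyl group.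

What has to happen? C6-C7 forms between the ester-bearing carbon and the ethyl-bearing alkyne carbon. N9-C3 forms between the methylated nitrogen and the hydrogen-bearing alkyne carbon. No bond breaks outright. And what is new in the product, `CC[c:7]1[cH:3][n:9](C)[n:8][c:6]1C(=O)OC`? You now have a five-membered ring, closed by those two new bonds, in which neither C6-N8 nor C7-C3 is a triple bond and the two formal charges are gone.

Gas phase, electronic energies, barriers from the complex of the two partners; the geometries come from B3LYP-D3(BJ)/def2-SVP. From B3LYP-D3(BJ)/def2-SVP to B3LYP-D3(BJ)/def2-TZVP this step's barrier goes from 11.1 kcal/mol to 11.7 kcal/mol: by +0.6 kcal/mol. Its class, 121 steps computed alike, has a median of +0.8 kcal/mol for that change, with eight of ten from 0.0 kcal/mol to +1.2 kcal/mol: this step lies inside that span. Take the barrier at B3LYP-D3(BJ)/def2-SVP of a next step computed alike and add the median of its class; the barrier at B3LYP-D3(BJ)/def2-TZVP should lie within 0.8 kcal/mol of that: in eight of ten cases or more a counted step stayed within the allowance. With no median added, this step's two barriers, 11.1 kcal/mol and 11.7 kcal/mol, are 0.6 kcal/mol apart; with the median added the sum reads 11.9 kcal/mol and misses by 0.2 kcal/mol: within the allowance. This step is one of the 121 steps counted.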